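Next to the reacting atoms of `CO[C:8](=[S:7])[O:5][c:3]1ccc(-c2cccc(Cl)c2)cc1>>CO[C:8]([S:7][c:3]1ccc(-c2cccc(Cl)c2)cc1)=[O:5]` sit a methoxy group, on C8, and a biaryl unit, whose ring carbon C3 is the point of attachment of the migrating aryl group. As drawn, from left to right, this step is a 1,3 shift of an aryl group from oxygen to sulfur in O-aryl thiono compounds.

The molecule on the left has C8 at its centre, with three partners: S7 through a double bond, O5 through a single bond, and the oxygen of the methoxy group. O5 bridges C8 and C3, a carbon of a benzene ring. The ring carbon para to C3 bears a second benzene ring, and this outer ring carries one chlorine atom meta to the bond between the rings. C3 bears no hydrogen, while each of its two ring neighbours bears one.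

The molecule on the right is an isomer of the one on the left. Its C8 is a carbonyl carbon, doubly bonded to O5 and singly bonded to S7 and the methoxy oxygen, and here S7 bridges C8 and C3. On the product side, C3-S7 forms, a bond absent on the left. C3-O5 breaks, and C3 passes from O5 to S7. O5-C8 rises to a double bond, and C8-S7 drops to a single bond. S7 is terminal on the left, with C8 as its sole partner, and has two carbon partners on the right. O5 has two carbon partners on the left and one on the right. Neither molecule carries a formal charge.

All energies are electronic energies in the gas phase; both levels are run on one set of geometries, from B3LYP-D3(BJ)/def2-SVP; a reaction energy is the difference between the reactant and the product, each at its lowest located minimum. This step's reaction energy is -13.6 kcal/mol at M06-2X/def2-TZVP and -14.8 kcal/mol at ωB97M-V/def2-TZVP; the shift is -1.2 kcal/mol. Among the 253 steps counted for this class, shifts run from -1.5 kcal/mol to -1.1 kcal/mol in eight cases of ten, with a median of -1.2 kcal/mol; this step, one of those counted, lies inside that span. With a further step of this class in hand, take 1.2 kcal/mol off the value at M06-2X/def2-TZVP, and the result estimates that step's reaction energy at ωB97M-V/def2-TZVP, allowing 0.3 kcal/mol (how far that span reaches from its median); what the margin covers is the shift's spread among the counted steps, not the error of either level. On this step -13.6 kcal/mol less 1.2 kcal/mol gives -14.8 kcal/mol, which is the value computed at ωB97M-V/def2-TZVP to the tenth; if the 1.2 kcal/mol is left out, the gap comes to 1.2 kcal/mol.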